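Two molecules go in and one comes out: `O=c1o[cH:5][cH:8][cH:7][cH:4]1.C/[CH:1]=[CH:6]/[N+](=O)[O-]>>C[C@@H:1]1[C@@H:4]2C(=O)O[C@@H:5]([CH:8]=[CH:7]2)[C@H:6]1[N+](=O)[O-]`. The forecaster pictured the pyrone ring as the diene that would donate into the alkene with its nitro group. As drawn, from left to right, this step is a Diels-Alder reaction of a 2-pyrone with an alkene. Partner A is `O=c1[cH:4][cH:7][cH:8][cH:5]o1`, which bears C4, C5, C7 and C8, and partner B is `C/[CH:1]=[CH:6]/[N+](=O)[O-]`, which bears C1 and C6.

I read the atoms off before I go on. In partner A, C4 sits next to the carbonyl carbon and C5 sits next to the ring oxygen. C7 and C8 link those two ends. Partner B is a short chain. C1 carries the methyl group and C6 carries the nitro group. Nothing leaves, and every atom of both partners stays in the product. Two bonds form: C4-C1 and C5-C6. C1-C6 drops to a single bond. C7-C8 rises to a double bond. C4-C7 and C8-C5 each drop to a single bond. The product holds a new six-membered carbon ring, and the lactone unit now stands as a bridge between C4 and C5. I commit to that reading.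

Now the forecaster's line of thought. The forecaster argued that the nitro group would polarise partner B and make C1 its electrophilic end. It reasoned that negative charge would collect at C6 and that C4 would be the nucleophilic end of partner A. The forecaster concluded that C4-C1 would be the short contact at the transition state and that C5-C6 would be clearly the long one. The forecaster judged that the transition state would be central on the path. Then came the height of the climb. The forecaster reasoned that the pyrone would be a reluctant diene because cycloaddition would sacrifice its delocalised ring. The forecaster thought that the nitro group would pull the other way as a strong activator. Dispersion between the two partners should help a little further, and the methyl group on C1 should add a small penalty. The forecaster concluded that these pulls would settle on one figure for the barrier.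

I turn to the calculation. The saddle point has a single imaginary frequency of 471i cm-1, and the path runs in one stage.

I start with the contact at C4. The optimised structure has C4-C1 at 2.16 Å at the transition state. The forecast of 2.12 Å for C4-C1 turned out 0.04 Å too short, which counts as a hit. Across the ring I find C5-C6 at 2.18 Å. The forecast of 2.52 Å for C5-C6 turned out 0.34 Å too long. For scale I take C4-C1 at 1.57 Å at the product end of the path and C5-C6 at 1.54 Å. In the motion across the saddle, C4-C1 makes up 47% of the stretching of the two forming bonds in the imaginary mode, and C5-C6 makes up 53% of the stretching of the two forming bonds in the imaginary mode.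

How far have the bonds come? The bond orders are of Wiberg's kind, in the IAO basis and the charges are IAO charges, at B3LYP-D3(BJ)/def2-SVP. The saddle point carries C4-C1 with a bond order of 0.42 at the transition state and C5-C6 with a bond order of 0.37. Around the ring I read C7-C8 with a bond order of 1.50, C4-C7 with a bond order of 1.33 and C8-C5 with a bond order of 1.33. The old alkene bond stands as C1-C6 with a bond order of 1.37. C4-C1 stands at 44% of its change in bond order, and C5-C6 stands at 38% of its change in bond order. The pair comes with a synchronicity of 0.93 at the transition state. The two forming bonds have made 41% of their change in bond order on average at the transition state. The blind forecast that the transition state would be central holds: the transition state is central.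

Energies are the last stretch. Unless the sentence names something else, read every energy as electronic energy at B3LYP-D3(BJ)/def2-TZVP on geometries from B3LYP-D3(BJ)/def2-SVP in the gas phase and every barrier as measured from the separated molecules.

I set the orbitals of both partners side by side. The gap from the HOMO of partner B to the LUMO of partner A at B3LYP-D3(BJ)/def2-SVP, 6.1 eV, is larger than the gap from the HOMO of partner A to the LUMO of partner B at B3LYP-D3(BJ)/def2-SVP, 4.3 eV. Charge comes next. Partner A has given up 0.08 e of charge at the transition state, and partner B has taken up 0.08 e of charge at the transition state.

I open the bill at the saddle point. It starts with 22.4 kcal/mol of electronic energy to distort partner A into its transition-state shape at B3LYP-D3(BJ)/def2-SVP in the gas phase. Next comes 14.9 kcal/mol of electronic energy to distort partner B into its transition-state shape at B3LYP-D3(BJ)/def2-SVP in the gas phase. Against those stands an electronic interaction energy of -25.1 kcal/mol between the two distorted partners at the transition state at B3LYP-D3(BJ)/def2-SVP in the gas phase.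

The whole step has a -17.4 kcal/mol reaction energy at B3LYP-D3(BJ)/def2-TZVP//B3LYP-D3(BJ)/def2-SVP in the gas phase, in electronic energy, between the separate, relaxed molecules of the two sides.

One question is left: how high is the climb? One set of structures, the saddle point and the minima on both sides as optimised at B3LYP-D3(BJ)/def2-SVP, gives a barrier in electronic energy above the separated molecules in the gas phase of 12.1 kcal/mol at B3LYP-D3(BJ)/def2-SVP, 13.3 kcal/mol at M06-2X/6-311+G(d,p), 9.1 kcal/mol at PBE0-D3(BJ)/def2-SVP, 16.7 kcal/mol at ωB97M-V/def2-TZVP and 17.2 kcal/mol at B3LYP-D3(BJ)/def2-TZVP. The blind forecast of 16.0 kcal/mol for the barrier in electronic energy above the separated molecules at B3LYP-D3(BJ)/def2-TZVP//B3LYP-D3(BJ)/def2-SVP in the gas phase turned out 1.2 kcal/mol too low, which counts as a hit. B3LYP-D3(BJ)/def2-TZVP puts this step's reaction energy too high: on the same geometries ωB97M-V/def2-TZVP gives -30.0 kcal/mol.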